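`C/[N:1]=[CH:2]/[CH:9]=[CH:3]\[O:7][C:5](=O)c1cc(F)cc(F)c1`

N1-C5 is to be made and O7-C5 is to be broken in this step: `C/[N:1]=[CH:2]/[CH:9]=[CH:3]\[O:7][C:5](=O)c1cc(F)cc(F)c1>>C[N:1](/[CH:2]=[CH:9]\[CH:3]=[O:7])[C:5](=O)c1cc(F)cc(F)c1`. As drawn, from left to right, this step is a 1,5-shift of an acyl group from oxygen to nitrogen.

What do you have on the left? An open chain with two double bonds, N1-C2 and C9-C3, joined through C2-C9. N1 is an imine nitrogen and bears a methyl group. At the other end of the chain, O7 is the ester oxygen of an enol ester, bonded to C3 and to the carbonyl carbon C5. What sits at C5? A carbonyl oxygen and a benzene ring with two fluorines, each meta to the ring carbon attached to C5.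

And on the right? Again an open chain, with an amide at one end and an aldehyde at the other. N1 is now the amide nitrogen, with C5 as its carbonyl carbon, and O7 is the aldehyde oxygen on C3.

Which bonds between N1 and O7 change as drawn? N1-C2 drops to a single bond, C2-C9 rises to a double bond, C9-C3 drops to a single bond, and C3-O7 rises to a double bond. What about the drawn geometry? On the left, C2 and O7 stand cis across C9-C3; on the right, N1 and C3 stand cis across C2-C9. Now count the bonded atoms: N1 has two on the left and three on the right, and O7 has two on the left and one on the right.

Both reaction energies are taken between the reactant and the product, each at its lowest located minimum, the reactant side's energy being taken off the product side's; energies, geometries and harmonic frequencies alike come from B3LYP-D3(BJ)/def2-SVP, gas phase; in this class one molecule becomes another; free energies are for ideal gases at 298.15 K, each species at 1 atm. The correction of this step is +1.3 kcal/mol: its reaction energy is -6.1 kcal/mol in electronic energy and -4.8 kcal/mol in free energy. +0.7 kcal/mol is the entropy term by itself: with the count of molecules unchanged, translation carries over and rotation nearly so; beside the entropy term stands +0.6 kcal/mol of zero-point energy and thermal enthalpy. Leaving the class aside and counting all 14,077 computed steps in which one molecule becomes another, none larger than 26 non-hydrogen atoms, around a median of 0.0 kcal/mol, four in five of the corrections lie from -1.7 kcal/mol to +2.8 kcal/mol; for any such step of a class not counted here the electronic reaction energy stands as the estimate; margin 2.8 kcal/mol. Among 156 counted steps of this class the median correction is +1.4 kcal/mol; +0.5 kcal/mol to +2.4 kcal/mol holds four in five; the step told here stands inside that range. On a further step of the class the estimate of the reaction energy in free energy is its electronic reaction energy plus 1.4 kcal/mol, give or take 1.0 kcal/mol, as far as that range reaches from the median; both margins are on the correction between the two kinds of energy, neither on the level's own error. Here the rule by the count of molecules leaves -6.1 kcal/mol as it stands, and the calculation gives -4.8 kcal/mol: a gap of 1.3 kcal/mol, inside that rule's margin of 2.8 kcal/mol. The class's rule on this step: -6.1 kcal/mol plus 1.4 kcal/mol gives -4.7 kcal/mol, 0.1 kcal/mol from the computed -4.8 kcal/mol, inside the class's margin of 1.0 kcal/mol; the nearer estimate is the class's.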